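In `C=C/C=C/[c:9]1o[cH:7][cH:3][cH:4]1.C[N:2]=[O:6]>>C=C/C=C/[C@@:9]12O[C@@H:7]([CH:3]=[CH:4]1)[O:6][N:2]2C` the bonds to make are C9-N2 and C7-O6, and the bonds to rework are C9-C4, C3-C7, C4-C3 and N2-O6. As drawn, from left to right, this step is a hetero-Diels-Alder reaction of a diene with a heterodienophile. The molecule on the left is a furan with an open butadienyl chain on C9. Its ring runs from C9 through the ring oxygen to C7, then on through C3 and C4 and back to C9, five atoms in all. C9 and C7 are the two carbons bonded to the ring oxygen; C7, C3 and C4 each carry a hydrogen. The diene unit of this step is the carbon stretch C9, C4, C3, C7 of the ring. The two double bonds of the chain stand on none of the lists of changing bonds. The partner is nitrosomethane: N2 carries a methyl group and is double-bonded to O6, which has no other substituent. C9-N2 closes at one end of the diene and C7-O6 at the other. C9-C4 and C3-C7 each drop to a single bond, C4-C3 rises to a double bond, and N2-O6 drops to a single bond. The product is a bridged bicycle: a new ring runs through C9, N2, O6, C7, C3 and C4, and the old ring oxygen spans C9 and C7. C9 now bears the ring oxygen, C4, N2 and the butadienyl chain. C7 bears the ring oxygen, C3, O6 and its hydrogen, and N2 bears C9, O6 and the methyl group. Gas phase, electronic energies, barriers from the separated molecules; the geometries come from B3LYP-D3(BJ)/def2-SVP. This step's barrier is 18.5 kcal/mol at B3LYP-D3(BJ)/def2-SVP and 19.7 kcal/mol at ωB97M-V/def2-TZVP: it moves by +1.2 kcal/mol. Its class, 638 steps computed alike, has a median of +5.2 kcal/mol for that change, with eight of ten from +1.3 kcal/mol to +9.4 kcal/mol: this step lies under the lower end of that span. Add the class's median to a barrier at B3LYP-D3(BJ)/def2-SVP: in eight of ten or more of these steps the sum lay within 4.2 kcal/mol of the barrier at ωB97M-V/def2-TZVP; on a next step of the class allow for as much. Held against this step: the sum, 23.7 kcal/mol, lies 4.0 kcal/mol from the barrier at ωB97M-V/def2-TZVP, 19.7 kcal/mol: inside the allowance.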